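Which bonds have to be made and broken in this step, and how far does its barrier depend on the calculation behind it?

Read the bonds to be made and broken, by their atom labels, off the reaction as drawn: `C[N-:9][N+:1]#[C:8]C(F)(F)F.C[C:4]#[C:5]Br>>C[n:9]1[n:1][c:8](C(F)(F)F)[c:5](Br)[c:4]1C`. As drawn, from left to right, this step is a 1,3-dipolar cycloaddition of a nitrile imine to an alkyne.

Two bonds have to be made, C8-C5 and N9-C4, and neither exists in the starting molecules. No bond has to break outright: every atom of both molecules is still there in the product.

Take the nitrile imine now. Its chain runs from N9 through N1 to C8. N9 carries a methyl group and C8 carries the trifluoromethyl group. N9 bears the formal negative charge and N1 the formal positive charge. N1-N9 is drawn as a single bond and C8-N1 as a triple bond. So the two ends of the chain, N9 and C8, are the atoms that take new partners, and N1 in the middle takes none.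

The alkyne is a chain of three carbons with a triple bond between C5 and C4. C4 carries a methyl group and C5 carries a bromine atom. Each alkyne carbon meets one end of the nitrile imine: C5 meets C8 and C4 meets N9. The carbon with the bromine thus ends up bonded to the carbon with the trifluoromethyl group, and the carbon with the methyl group to the nitrogen with the other methyl group.

What is new in the product is a five-membered ring of N9, N1, C8, C5 and C4. It has no formal charges, and neither C8-N1 nor C5-C4 is drawn triple there.

Gas phase, electronic energies, barriers from the separated molecules; the geometries come from B3LYP-D3(BJ)/def2-SVP. +3.1 kcal/mol: by so much this step's barrier moves from B3LYP-D3(BJ)/def2-SVP, 6.4 kcal/mol, to B3LYP-D3(BJ)/def2-TZVP, 9.5 kcal/mol. Among the 103 steps of its class computed alike the median move is +2.5 kcal/mol; between +2.0 kcal/mol and +3.6 kcal/mol lie eight of ten: this step lies inside that span. The barrier at B3LYP-D3(BJ)/def2-SVP with the class's median added came within 1.1 kcal/mol of the barrier at B3LYP-D3(BJ)/def2-TZVP in eight of ten or more of these steps: allow for as much on a next step of the class. For this step too the sum came within the allowance: 8.9 kcal/mol, 0.6 kcal/mol from its barrier at B3LYP-D3(BJ)/def2-TZVP.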